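`CC(=O)/[CH:6]=[N+:3](/C)[O-:4].CC(=O)OCC[C:7]#[CH:8]>>CC(=O)OCC[C:7]1=[CH:8][O:4][N:3](C)[C@H:6]1C(C)=O`

`CC(=O)/[CH:6]=[N+:3](/C)[O-:4].COC(=O)CC[C:7]#[CH:8]>>COC(=O)CC[C:7]1=[CH:8][O:4][N:3](C)[C@@H:6]1C(C)=O`

One class holds both reactions shown: taken from left to right as drawn, either one is a 1,3-dipolar cycloaddition of a nitrone to an alkyne.

In the acetoxymethyl member and the (methoxycarbonyl)methyl member alike, the left-hand side holds the same nitrone, with an acetyl group on C6 and a methyl group on N3, N3 formally positive and O4 formally negative. Beside it stands a terminal alkyne, with a hydrogen on C8 and a carbon chain on C7. The right-hand side of each reaction is one molecule with a five-membered ring, which runs through C7, C8, O4, N3 and C6. That molecule has two bonds that the left-hand side lacks: C6-C7 and O4-C8 form. C6-N3 drops to a single bond, the C7-C8 triple bond drops to a double bond, and the formal charges on N3 and O4 are gone. As drawn, no bond breaks.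

The one changed group belongs to the chain on C7. That chain begins with a methylene carbon bonded to C7, and this carbon carries the acetoxymethyl group in the acetoxymethyl member and the (methoxycarbonyl)methyl group in the (methoxycarbonyl)methyl member. The changed group therefore stands neither on C7 nor directly next to it: the methylene carbon lies between them. The same holds on both sides of each reaction, with C7 an alkyne carbon on the left and a ring carbon on the right. The acetoxymethyl group ends in an acetate ester, bonded through its oxygen to its methylene carbon. The (methoxycarbonyl)methyl group ends in a methyl ester, bonded through its carbonyl carbon to its methylene carbon.

A difference of 1.0 kcal/mol or less is too close to call; above that, the lower reaction energy is the more negative or less positive one; the structures of reactants and products were optimised once, in the gas phase, and both media use them; what is compared throughout is the electronic reaction energy at B3LYP-D3(BJ)/def2-SVP; both reaction energies are defined alike: the difference between the separate, relaxed molecules of the two sides, with the left-hand side subtracted.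

The acetoxymethyl member's reaction energy in the gas phase amounts to -51.3 kcal/mol, the (methoxycarbonyl)methyl member's to -49.9 kcal/mol; the difference comes to 1.4 kcal/mol, and the lower value belongs to the acetoxymethyl member.

In a conductor-like polarizable continuum model of toluene the reaction energy of the acetoxymethyl member is -48.0 kcal/mol and that of the (methoxycarbonyl)methyl member -46.5 kcal/mol; the two differ by 1.5 kcal/mol, with the acetoxymethyl member the lower.

Run the (methoxycarbonyl)methyl member's reaction forwards and the acetoxymethyl member's backwards, on paper: the energy of that exchange is the (methoxycarbonyl)methyl member's reaction energy less the acetoxymethyl member's.

The shifts from the gas phase to the conductor-like model of toluene are +3.3 kcal/mol (the acetoxymethyl member) and +3.4 kcal/mol (the (methoxycarbonyl)methyl member); the difference was +1.4 kcal/mol and becomes +1.5 kcal/mol: a change of 0.1 kcal/mol.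

In this class, where 482 pairs of 461 reactions are counted, signs aside, the median is 2.9 kcal/mol for a reaction energy's shift and 0.2 kcal/mol for a difference's change, and 0.5 kcal/mol bounds the change in eight pairs out of ten; a lower member is named in the gas phase in 315 pairs; in the conductor-like model of toluene that member stays lower in 299, gives way in none, and the call is too close in 16; the pairs counted for the class include this pair.

If a pair is a new one of this class, take the difference in the conductor-like model of toluene to be its value in the gas phase: within 0.5 kcal/mol of that value eight times out of ten; of the 315 ranked pairs the ranking survives in 299; one reaction energy alone shifts by 2.9 kcal/mol in the median, at least double the 0.2 kcal/mol of a difference; the counts compare one setting with the other and give no verdict on the continuum model.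

This pair: a change of 0.1 kcal/mol in the difference, within the 0.5 kcal/mol that covers eight pairs in ten; and the acetoxymethyl member keeps the lower reaction energy from the gas phase to the conductor-like model of toluene.

How often such an estimate holds was counted on some computed cases of the class; for further cases it may hold less often.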